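What stays the same on both sides of the step is every bond, and that is the first answer to your question of how these two amides move. The step, each time, is a turn around the bond from carbon to nitrogen of a tertiary amide. Each drawing holds one carbonyl carbon joined to a nitrogen whose other two bonds both go to ring carbons, and that link is the axis. The origin of both geometries and energies is OrbMol v2, which is a neural network potential.

Take case A, `C1CCN(CC1)C[CH2:5][C:2](=[O:3])[N:4]1[C@H:6]2[C@H](c3ccccc3)C[C@](C[C@H]2c2ccccc2)(C[CH2:1]1)N(C)C`. Its nitrogen N4 sits in a bridged bicyclic cage, with a methylene, C1, on one side and a ring methine, C6, on the other, and C6 is flanked by two phenyl-bearing carbons. The carbonyl carbon C2 carries an open chain: the methylene C5, a second methylene, then a piperidine nitrogen.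

Now case B, `[CH2:8]1[N:9]([C:10](=[O:7])c2c(c3c(C)c(nnc3s2)C)N)[CH2:11]C1(O)c1ccccc1`. Here N9 closes an azetidine ring through the methylenes C8 and C11, and the far ring carbon holds a hydroxyl and a phenyl. The carbonyl carbon C10 sits directly on a thiophene fused to a dimethyl pyridazine, with an amino group on the neighbouring thiophene carbon.

Alike at the moving part are the carbonyl oxygen, the ring-bound nitrogen and the two ring carbons on that nitrogen. Different are the identities of those carbons, a methylene and a methine in case A, two methylenes in case B, and the group on the carbonyl carbon, an alkyl chain in case A, an aromatic ring in case B.

Watch which neighbour of the nitrogen faces the carbonyl oxygen. In the first minimum C1 of case A stands on the side of O3, and in the second minimum C6 does. C2-C5 of case A turns as well on the way. At the saddle point C2-N4 of case A comes to 1.44 Å; it is 1.38 Å in the first minimum and 1.37 Å in the second minimum. Gas-phase electronic energy is meant, counted from the starting form. The step costs a barrier of 15.3 kcal/mol for case A. A single starting conformer stands behind each barrier. The end of case A lies 1.2 kcal/mol above the start.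

Case B makes the same kind of turn. C8 and C11 of case B trade places: C8 is on the side of O7 in the first minimum, C11 in the second minimum. The drawing makes C8 and C11 of case B equivalent: the two ends differ only in how the rest is folded. C10-N9 of case B goes from 1.36 Å in the first minimum to 1.43 Å in the transition structure and to 1.36 Å in the second minimum. The same zero of energy gives a 10.0 kcal/mol barrier for case B. The end of case B lies at 0.3 kcal/mol against the start, which counts as level. The potential mimics ωB97M-V with def2-TZVPD. Both profiles come from that single treatment, from start to end. One saddle point was located for each molecule, and others may exist.

Now put the two barriers together. From case B to case A the barrier goes up by 5.3 kcal/mol. Look back at the drawings: an azetidine against a bridged cage, a methylene against a thiophene on the carbonyl carbon. These are different molecules, so a gap in barrier need not come from the axis alone.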